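`CC/[C:6](=[N:7]\C)[O:8][C:3](C)=O`

On the left, C6 carries an ethyl group, a double bond to N7 and a single bond to O8; N7 carries a methyl group, and O8 links C6 to C3, the carbonyl carbon of an acetyl group, in the acyl imidate `CC/[C:6](=[N:7]\C)[O:8][C:3](C)=O`. On the right stands the imide `CC[C:6]([N:7](C)[C:3](C)=O)=[O:8]`, in which N7 carries the methyl group and two carbonyl carbons: C6 of a propanoyl group and C3 of an acetyl group. The step drawn here, read from left to right, is a Mumm rearrangement. The two molecules are isomers. On the product side N7-C3 is the new bond, and O8-C3 is gone. C6-N7 drops to a single bond, and C6-O8 rises to a double bond. The two partners of C3, O8 on the left and N7 on the right, are both bonded to C6. N7 has two bonded neighbours in the reactant and three in the product, while O8 has two in the reactant and one in the product. Reaction energies are differences between the reactant and the product, each at its lowest located minimum; the comparison is of electronic energies in the gas phase; only the level of the energy changes: the geometries are those of B3LYP-D3(BJ)/def2-SVP. This step's reaction energy reads -20.3 kcal/mol at B3LYP-D3(BJ)/def2-SVP and -17.3 kcal/mol at B3LYP-D3(BJ)/def2-TZVP, a shift of +3.0 kcal/mol. For this class (147 counted steps), shifts run from +1.2 kcal/mol to +2.8 kcal/mol in eight cases of ten, with a median of +2.1 kcal/mol; this step, one of those counted, lies over that span. For a further step of this class, its reaction energy at B3LYP-D3(BJ)/def2-SVP plus 2.1 kcal/mol stands for the one at B3LYP-D3(BJ)/def2-TZVP; the margin is 0.9 kcal/mol, as far as that span reaches from the median; that margin is on the change of level alone. Worked on this step, -20.3 kcal/mol plus 2.1 kcal/mol makes -18.2 kcal/mol, against -17.3 kcal/mol at B3LYP-D3(BJ)/def2-TZVP, a gap of 0.9 kcal/mol, inside the margin; since the margin is the span's longer side, a step beyond the end nearer the median can still lie inside it.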